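`C[C@:3]1(c2ccccc2F)[CH2:7][C:6](=O)[O:5]1`

On C3 of the reactant sit a methyl group and a phenyl ring that carries fluorine at the ortho position, and C3 is also bonded to the ring oxygen O5 and to the methylene carbon C7, as the reaction shows: `C[C@:3]1(c2ccccc2F)[CH2:7][C:6](=O)[O:5]1>>C[C:3](c1ccccc1F)=[CH2:7].O=[C:6]=[O:5]`. As drawn, from left to right, this step is a loss of carbon dioxide from a beta-lactone ([2+2] cycloreversion to an alkene). The reactant `C[C@:3]1(c2ccccc2F)[CH2:7][C:6](=O)[O:5]1` contains a four-membered ring made of C3, C7, C6 and O5; C6 also bears a carbonyl oxygen outside the ring. C3 is a stereocentre as drawn. C7 bears two hydrogens and is bonded to C3 and C6. The product side holds two separate molecules. One is the alkene `C[C:3](c1ccccc1F)=[CH2:7]`, in which C3 bears the methyl group and the aryl ring and C7 is a terminal methylene end. The other is carbon dioxide, `O=[C:6]=[O:5]`, in which C6 is doubly bonded to O5 and to the carbonyl oxygen. Two bonds break: C7-C6 and C3-O5, which lie on opposite edges of the ring and share no atom. No bond appears between atoms that were unbonded in the reactant. C7-C3 rises to a double bond, and O5-C6 rises to a double bond. In the alkene C3 has three neighbours, and no stereocentre remains. One set of geometries, optimised at B3LYP-D3(BJ)/def2-SVP, serves both levels; the energies are electronic, in the gas phase; each reaction energy is taken between the separate, relaxed molecules of the two sides. The reaction energy of this step is -7.6 kcal/mol at M06-2X/def2-TZVP, -5.7 kcal/mol at ωB97M-V/def2-TZVP: the reaction energy shifts by +1.9 kcal/mol. For this class (172 counted steps), the median shift is +1.9 kcal/mol and eight of ten fall between +1.2 kcal/mol and +2.3 kcal/mol; this step is among those counted and lies inside that span. On a further step of the class, add 1.9 kcal/mol to its reaction energy at M06-2X/def2-TZVP to estimate the one at ωB97M-V/def2-TZVP; the margin is 0.7 kcal/mol, that span's farthest reach from its median; the margin tells how well the one level can stand in for the other in this class, not how accurate either is. On this step -7.6 kcal/mol plus 1.9 kcal/mol gives -5.7 kcal/mol, which is the value computed at ωB97M-V/def2-TZVP to the tenth.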